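`N#CC/C=[C:7]1/[CH2:2][C:9](=O)[O:3]1>>N#CCC=[C:7]=[O:3].O=[C:9]=[CH2:2]`

`O=[C:9]1[CH2:2]/[C:7](=C/c2ccncc2)[O:3]1>>O=[C:9]=[CH2:2].C(c1ccncc1)=[C:7]=[O:3]`

The pair shown is made of two reactions of a single class: from left to right as drawn, a [2+2] cycloreversion of a 4-alkylidene beta-lactone to two ketenes each time.

The single change between the two structures is one group: the cyanomethyl member carries a cyanomethyl group where the 4-pyridyl member carries a 4-pyridyl group. On the left-hand side of each reaction stands one molecule, a four-membered lactone ring with an exocyclic carbon-carbon double bond. The ring runs through C7, C2, C9 and O3; C9 bears the carbonyl oxygen, C2 is a methylene carbon, and the exocyclic double bond starts at C7. On the right-hand side stand two molecules, both ketenes. One is the unsubstituted ketene, built from C2 and C9 with the carbonyl oxygen on C9. The other holds C7, O3 and the exocyclic carbon, and it bears the changed group. Two ring bonds are gone in both reactions, C2-C7 and C9-O3. C2-C9 and O3-C7 are single bonds on the left-hand side and double bonds on the right-hand side. The changed group stands on the exocyclic carbon, the alkene carbon bonded to C7, on both sides of each reaction. It sits on no atom whose bonds change and next to none: one carbon lies between it and C7.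

Neither the level nor the medium changes: each number is a reaction energy at B3LYP-D3(BJ)/def2-SVP in the gas phase; two reaction energies within 1.0 kcal/mol of each other are too close to call; otherwise the more negative one is named as the lower; the same structures, optimised at B3LYP-D3(BJ)/def2-SVP, are used for both kinds of energy, and the harmonic frequencies come from that level; one definition serves both members: right-hand side less left-hand side, taken between the separate, relaxed molecules of the two sides; the conditions behind a free energy are an ideal gas at 1 atm for each molecule, and 298.15 K; where one molecule becomes two, vibration is traded for the free motion of a further molecule, and the entropy so gained puts the reaction energy in free energy below the electronic one.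

In electronic energy, 29.8 kcal/mol is computed as the reaction energy of the cyanomethyl member, 28.1 kcal/mol as that of the 4-pyridyl member: the 4-pyridyl member is lower in reaction energy by 1.7 kcal/mol.

The cyanomethyl member's reaction energy in free energy amounts to 12.7 kcal/mol, the 4-pyridyl member's to 10.6 kcal/mol; the 4-pyridyl member's reaction energy is the lower of the two, by 2.1 kcal/mol.

The 4-pyridyl member's reaction energy less the cyanomethyl member's equals the energy of an exchange on paper, in which the 4-pyridyl member's reaction runs forwards and the cyanomethyl member's backwards.

As the kind of energy changes, the cyanomethyl member's reaction energy shifts by -17.1 kcal/mol, the 4-pyridyl member's by -17.5 kcal/mol: the difference goes from -1.7 kcal/mol to -2.1 kcal/mol, a change of 0.4 kcal/mol.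

For this class the count runs over 39 pairs, which draw on 40 reactions: 0.3 kcal/mol is the median size of a difference's change, 17.1 kcal/mol that of a reaction energy's shift; in eight pairs out of ten the change is 0.8 kcal/mol or less; ranking is possible in electronic energy for 33 pairs: in free energy the ranking comes out the same in 31, opposite in none, too close to call in 2; that count includes this pair.

For one more pair from the class, the difference in electronic energy is kept as the estimate in free energy, with 0.8 kcal/mol either way covering eight cases out of ten; in 31 of the 33 ranked pairs the lower member stays the same; the 0.3 kcal/mol of a difference compares with 17.1 kcal/mol for a reaction energy on its own: at least double; what is measured is the change of the kind of energy, not the error of the harmonic treatment.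

In this pair the difference changes by 0.4 kcal/mol, within the rule's 0.8 kcal/mol; and the 4-pyridyl member keeps the lower reaction energy from electronic energy to free energy.

How often such an estimate holds was counted on some computed cases of the class; for further cases it may hold less often.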